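The ring in which the bonds change holds five atoms, and they can be picked out of the reaction as drawn: `[CH:5]#[N+:4][O-:2].CC[C:8](C(C)(C)C)=[O:3]>>CC[C@@:8]1(C(C)(C)C)[O:2][N:4]=[CH:5][O:3]1`. As drawn, from left to right, this step is a 1,3-dipolar cycloaddition of a nitrile oxide to a carbonyl group. Three of the five, C5, N4 and O2, belong to `[CH:5]#[N+:4][O-:2]`; the other two, C8 and O3, are the carbonyl carbon and oxygen of `CC[C:8](=[O:3])C(C)(C)C`, and C8 carries an ethyl and a tert-butyl group. Two bonds form in this ring: C5-O3 joins the carbon end of one molecule to the carbonyl oxygen, and O2-C8 joins the oxygen end to the carbonyl carbon. O3-C8 drops to a single bond, and C5-N4, drawn triple on the left, is drawn double on the right.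

The saddle point of this step is one structure, yet its barrier can be quoted as several numbers. How high does it lie? From which starting point is the height counted? And what becomes of that height when the same geometries are taken to other levels?

The setting, unless another is named: electronic energy, ωB97M-V/def2-TZVP//B3LYP-D3(BJ)/def2-SVP, the gas phase, with a barrier measured from the separated molecules. On that count the calculation gives a barrier of 14.3 kcal/mol at ωB97M-V/def2-TZVP//B3LYP-D3(BJ)/def2-SVP in the gas phase, in electronic energy, above the separated molecules. The separated molecules are one zero. The minimum at the reactant end of the path, the complex that the two partners form, is another, and from it the count comes to a barrier of 20.3 kcal/mol at ωB97M-V/def2-TZVP//B3LYP-D3(BJ)/def2-SVP in the gas phase, in electronic energy, above the complex of the two partners. How far apart do the two zeros lie? Counted from the complex of the two partners the barrier in electronic energy at B3LYP-D3(BJ)/def2-SVP in the gas phase is 7.6 kcal/mol higher than counted from the separated molecules. One caution: in a basis of this size each partner borrows the other's basis functions once the two are close, which lowers the complex and the transition state by a few kcal/mol against the separated molecules (basis-set superposition).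

The third question keeps the saddle point and the minima on both sides as they are and varies the level at which their energies are taken. The barrier in electronic energy above the separated molecules in the gas phase, always with the saddle point and the minima on both sides as optimised at B3LYP-D3(BJ)/def2-SVP, comes to 12.0 kcal/mol at B3LYP-D3(BJ)/def2-SVP, 17.0 kcal/mol at M06-2X/def2-TZVP, 12.8 kcal/mol at PBE0-D3(BJ)/def2-SVP, 18.1 kcal/mol at ωB97X-D/def2-TZVP and 14.3 kcal/mol at ωB97M-V/def2-TZVP. Each of these values can be set against the level that produced the geometries. In electronic energy in the gas phase, the change from B3LYP-D3(BJ)/def2-SVP to M06-2X/def2-TZVP//B3LYP-D3(BJ)/def2-SVP raises the barrier, counted from the separated molecules, by 5.0 kcal/mol. Likewise, in electronic energy in the gas phase, the change from B3LYP-D3(BJ)/def2-SVP to ωB97X-D/def2-TZVP//B3LYP-D3(BJ)/def2-SVP raises the barrier, counted from the separated molecules, by 6.1 kcal/mol. In electronic energy in the gas phase, the change from B3LYP-D3(BJ)/def2-SVP to PBE0-D3(BJ)/def2-SVP//B3LYP-D3(BJ)/def2-SVP moves the barrier, counted from the separated molecules, by 0.8 kcal/mol: the two values count as about the same.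

The step leads to the closed ring of `CC[C@]1(C(C)(C)C)OC=NO1`. The step shows a -25.0 kcal/mol reaction energy at B3LYP-D3(BJ)/def2-SVP in the gas phase, in electronic energy, between the minima at the two ends of the path. The same path shows a -33.4 kcal/mol reaction energy at ωB97M-V/def2-TZVP//B3LYP-D3(BJ)/def2-SVP in the gas phase, in electronic energy, between the minima at the two ends of the path.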